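`COC(=O)c1ccccc1-[c:9]1[n:5][n:8][n:7](C)[n:6]1>>COC(=O)c1ccccc1[C:9]#[N+:6][N-:7]C.[N:5]#[N:8]`

`C[n:7]1[n:8][n:5][c:9](-c2ccccc2-c2ccccc2)[n:6]1>>C[N-:7][N+:6]#[C:9]c1ccccc1-c1ccccc1.[N:8]#[N:5]`

The two reactions drawn here belong to one class: read from left to right, each is a loss of dinitrogen from a 2-substituted tetrazole to a nitrile imine.

The methoxycarbonyl member and the phenyl member share a five-membered tetrazole ring with a methyl group on one nitrogen, and a benzene ring bonded to the ring carbon. Within the tetrazole, C9 is bonded to N5 and N6, N5 to N8, N8 to N7, and N7 to N6; the methyl group stands on N7, the benzene ring on C9. The bond changes are the same in both reactions. C9-N5 breaks. N7-N8 breaks. No bond forms between atoms that were apart in the tetrazole. N5 and N8 stay bonded to each other and leave as dinitrogen, drawn with a triple bond. C9 and N6 also stay bonded and are drawn with a triple bond in the other product, where N6 carries a formal positive charge and N7, still bearing its methyl group, a formal negative charge. That product keeps the benzene ring on C9. The one changed group stands on the benzene ring, on the carbon adjacent to the one that bears C9: an ester group bonded through its carbonyl carbon in the methoxycarbonyl member, and a phenyl ring in the phenyl member. This group sits on no reacting atom and next to none; it is further off, with two benzene carbons between it and C9, and it is carried unchanged into the nitrile imine.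

Each structure is the one optimised at B3LYP-D3(BJ)/def2-SVP, whatever the level of its energy; every barrier below is an electronic energy in the gas phase; no lower barrier is named where the two lie within 1.0 kcal/mol; for either member a barrier is the height above the reactant at its lowest located minimum.

At B3LYP-D3(BJ)/def2-SVP one finds a barrier of 43.1 kcal/mol for the methoxycarbonyl member and of 41.6 kcal/mol for the phenyl member: the two lie 1.5 kcal/mol apart, and the phenyl member has the lower barrier.

For the methoxycarbonyl member the barrier at ωB97M-V/def2-TZVP is 51.7 kcal/mol, for the phenyl member it is 49.9 kcal/mol, a gap of 1.8 kcal/mol with the phenyl member as the lower.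

Going from B3LYP-D3(BJ)/def2-SVP to ωB97M-V/def2-TZVP, the barrier of the methoxycarbonyl member moves by +8.6 kcal/mol, that of the phenyl member by +8.3 kcal/mol; taken as the phenyl member's barrier less the methoxycarbonyl member's, the gap is -1.5 kcal/mol at B3LYP-D3(BJ)/def2-SVP and -1.8 kcal/mol at ωB97M-V/def2-TZVP, a move of 0.3 kcal/mol.

With 46 pairs of 46 reactions of this class counted, barriers move by 7.6 kcal/mol in the median, gaps by 0.4 kcal/mol, each taken without its sign; in eight of ten pairs the gap moves by 1.1 kcal/mol at most; 30 of the pairs have a gap that is called at B3LYP-D3(BJ)/def2-SVP: at ωB97M-V/def2-TZVP the order is kept in 26 of these, turned round in none and too close to call in 4; this pair is one of those counted.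

When a further pair of the class is taken up, the gap at ωB97M-V/def2-TZVP is usually found within 1.1 kcal/mol of the gap at B3LYP-D3(BJ)/def2-SVP; a barrier by itself moves by 7.6 kcal/mol in the median, at least twice as far as a gap (0.4 kcal/mol); how true either level is lies outside these numbers.

With 0.3 kcal/mol, the move of this pair's gap lies within the 1.1 kcal/mol that eight of ten keep; the phenyl member has the lower barrier at B3LYP-D3(BJ)/def2-SVP and at ωB97M-V/def2-TZVP alike: the order holds.

How often such an estimate holds was counted on some computed cases of the class; for further cases it may hold less often.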